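What does changing one group do to the way these two lactones fall apart?

Begin with the drawings. `CN(C)C(=O)[C@H:1]1[CH2:9][C:2](=O)[O:3]1` carries a dimethylcarbamoyl group on its ring carbon C1, and `O=[C:2]1[CH2:9][C@H:1](c2ccncc2)[O:3]1` carries a 4-pyridyl group there. Both molecules have a four-membered ring. In each, C1 is bonded to C9 and to O3, and C9 is a methylene group next to the carbonyl carbon C2. The dimethylcarbamoyl member reacts as `CN(C)C(=O)[C@H:1]1[CH2:9][C:2](=O)[O:3]1>>CN(C)C(=O)[CH:1]=[CH2:9].O=[C:2]=[O:3]`, and the 4-pyridyl member reacts in the same way. C9-C2 breaks, C1-O3 breaks, C2-O3 becomes a double bond, and carbon dioxide leaves behind an alkene between C1 and C9. The group that varies therefore sits directly on an atom that loses a bond.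

From the structures alone, the forecaster reasoned that C1-O3 would break ahead of C9-C2, with positive charge gathering on C1. A 4-pyridyl ring should spread that charge over several atoms and conjugate with the forming alkene. An amide carbonyl on C1 should pull charge away and give C1 no lone pair. The forecaster concluded that the 4-pyridyl member would have the lower barrier, and it guessed a figure for the gap.

Now the energies: what follows is electronic energy at ωB97M-V/def2-TZVP on geometries from B3LYP-D3(BJ)/def2-SVP in the gas phase wherever nothing else is named, with each barrier counted from the reactant at its lowest located minimum. The blind forecast that the 4-pyridyl member would have the lower barrier holds: the barrier in electronic energy above the reactant at its lowest located minimum at ωB97M-V/def2-TZVP//B3LYP-D3(BJ)/def2-SVP in the gas phase for the 4-pyridyl member, 42.0 kcal/mol, is lower than that for the dimethylcarbamoyl member, 44.5 kcal/mol. As for the size of the gap, the blind forecast of 3.0 kcal/mol for the gap by which the 4-pyridyl member would lie below the other, both barriers taken in electronic energy above the reactant at its lowest located minimum at ωB97M-V/def2-TZVP//B3LYP-D3(BJ)/def2-SVP in the gas phase, came out 0.5 kcal/mol too large, which counts as a hit. In the calculation, the barrier in electronic energy above the reactant at its lowest located minimum at ωB97M-V/def2-TZVP//B3LYP-D3(BJ)/def2-SVP in the gas phase of the dimethylcarbamoyl member lies 2.5 kcal/mol above that of the 4-pyridyl member.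

To look inside each transition state we need bond orders and charges, and here the bond orders are of Wiberg's kind, in the IAO basis and the charges are IAO charges, at B3LYP-D3(BJ)/def2-SVP. The varied group stands on C1, so the bond to ask about is C1-O3, set beside C9-C2. C1-O3 is further along than C9-C2 at the transition state of the dimethylcarbamoyl member. For the other member, at the transition state of the 4-pyridyl member, C9-C2 is less advanced than C1-O3.

How evenly do the two bonds change? The synchronicity at the transition state of the 4-pyridyl member, 0.63, is smaller than that at the transition state of the dimethylcarbamoyl member, 0.71. The two members are about the same in the mean share of their change in bond order that the two breaking bonds have made, the charge on C9 and the charge on O3, all at the transition state. The transition state is central in both members.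

On C1 itself, the charge on C1 at the transition state of the 4-pyridyl member, 0.09 e, is more positive than that at the transition state of the dimethylcarbamoyl member, 0.06 e. The carbon bound for carbon dioxide appears as C2 with a charge of 0.59 e at the transition state of the dimethylcarbamoyl member, beside C2 with a charge of 0.57 e at the transition state of the 4-pyridyl member.

The products come next: the reaction energy in electronic energy between the separate, relaxed molecules of the two sides at ωB97M-V/def2-TZVP//B3LYP-D3(BJ)/def2-SVP in the gas phase for the 4-pyridyl member, -10.2 kcal/mol, is lower than that for the dimethylcarbamoyl member, -8.8 kcal/mol. A final look at the barriers goes to the method behind the geometries, where the barrier in electronic energy above the reactant at its lowest located minimum at B3LYP-D3(BJ)/def2-SVP in the gas phase for the 4-pyridyl member, 35.2 kcal/mol, is lower than that for the dimethylcarbamoyl member, 38.4 kcal/mol.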